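Notes to self on the loss of dinitrogen from `FC(F)(F)[C:4]1=[CH:5][CH2:8][N:1]=[N:9][CH2:6]1`, giving `C=CC(=C)C(F)(F)F` and `N#N`.

The forecaster thought at once of a cycloreversion of the ring, with dinitrogen as the departing piece. The drawn structures show what has to happen. The ring has six members; C4 bears the trifluoromethyl group and is double-bonded to C5, N1 is double-bonded to N9, and the two methylene carbons C6 and C8 link the carbon part to the nitrogen part. C8-N1 breaks and C6-N9 breaks. What remains is a chain of four carbons with two double bonds, and a nitrogen molecule.

Now the reasoning toward the guesses. The forecaster reasoned that the strong triple bond of dinitrogen and the conjugated diene would make the reaction strongly exothermic. From that it expected a transition state with the breaking bonds only partly stretched, and it concluded that the saddle point would lie early on the path. For the barrier, the forecaster thought that rings of this kind should give up dinitrogen easily, so that the climb would stay under what a carbon dienophile would need in the same kind of reversal. On the two lengths, the forecaster argued that the trifluoromethyl group on C4 would stabilise negative character building up on the carbon frame next to C6. It therefore expected C6-N9 to be stretched a bit further than C8-N1 at the saddle point, and it expected the two lengths to stay close to each other.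

On to the calculation, geometry to begin with. The optimised starting ring has C8-N1 measuring 1.51 Å at the reactant end of the path and C6-N9 measuring 1.50 Å. At the saddle point the computed structure shows C8-N1 measuring 1.88 Å at the transition state. The forecast of 2.14 Å for C8-N1 is 0.26 Å longer than the calculated value. The other breaking bond comes out as C6-N9 measuring 1.80 Å. For this second bond, the forecast of 2.22 Å for C6-N9 is 0.42 Å longer than the calculated value. Side by side, C8-N1 at the transition state, 1.88 Å, is longer than C6-N9, 1.80 Å. The guess that C6-N9 would be stretched further than C8-N1 does not hold.

The saddle point carries a single imaginary frequency of 526i cm-1, and of the stretching of the two breaking bonds in the imaginary mode, C8-N1 makes up 54%.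

A convention for my later self: bond orders are Wiberg bond orders in the IAO basis and charges are IAO charges, at B3LYP-D3(BJ)/def2-SVP. In these terms the calculation finds a bond order of 0.55 for C8-N1 at the transition state and a bond order of 0.60 for C6-N9. The nitrogen pair has a bond order of 2.38 for N9-N1. As to the course of the path, along the path the bonds change in one stage.

Next come the energies. Their convention: energies are given in electronic energy at ωB97M-V/def2-TZVP//B3LYP-D3(BJ)/def2-SVP in the gas phase, unless something else is named, and a barrier is counted from the minimum at the reactant end of the path. The whole step comes with a reaction energy of -35.2 kcal/mol in electronic energy between the minima at the two ends of the path at ωB97M-V/def2-TZVP//B3LYP-D3(BJ)/def2-SVP in the gas phase. The climb out of the ring is a barrier of 12.7 kcal/mol in electronic energy above the minimum at the reactant end of the path at ωB97M-V/def2-TZVP//B3LYP-D3(BJ)/def2-SVP in the gas phase. Set against that number, the blind forecast of 30.0 kcal/mol for the barrier in electronic energy above the minimum at the reactant end of the path at ωB97M-V/def2-TZVP//B3LYP-D3(BJ)/def2-SVP in the gas phase lies 17.3 kcal/mol over the calculated value.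

That leaves the question of where on the path the saddle point sits. In bond-order terms, the two breaking bonds have made 39% of their change in bond order on average at the transition state. The blind forecast that the transition state would be early holds: the saddle point is early.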